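`c1ccc([C:3]#[N+:7][N-:1][C:4](C2CCC2)=[CH2:9])cc1`

A phenyl ring on C3 and a cyclobutyl ring on C4 are what sit at the reacting atoms in `c1ccc([C:3]#[N+:7][N-:1][C:4](C2CCC2)=[CH2:9])cc1>>c1ccc([C:3]2=[N:7][N:1]=[C:4](C3CCC3)[CH2:9]2)cc1`, and C9 is a bare methylene end with two hydrogens on it. The step drawn here, read from left to right, is a 1,5-electrocyclisation of an N-vinyl nitrile imine.

Note to self, start with the reactant, `[CH2:9]=[C:4]([N-:1][N+:7]#[C:3]c1ccccc1)C1CCC1`. It is an open chain of five atoms, running C3, N7, N1, C4, C9, and the phenyl ring stands right on its terminus at C3. The cyclobutyl ring stands one atom in from the other terminus, on C4. C3 and N7 share a triple bond. N7 bears the formal positive charge and N1 the formal negative charge, and a single bond joins these two nitrogens. N1 has a single bond to C4, and C4 has a double bond to C9. The whole molecule is neutral.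

Now the changes, read straight off the two drawings. The two ends of the chain meet: C3-C9 forms, and that is the one new bond, with no bond broken as drawn. C3-N7 drops to a double bond. C4-C9 drops to a single bond. N1-C4 rises to a double bond. N1-N7 is drawn as a single bond on both sides. Every bond inside the phenyl ring and inside the cyclobutyl ring stays as drawn.

New in the product, `c1ccc([C:3]2=[N:7][N:1]=[C:4](C3CCC3)[CH2:9]2)cc1`, is a five-membered ring closed by C3-C9, carrying no formal charges: C3 and C4 each now bear a double bond to a ring nitrogen and keep their substituents, and C9 is a ring methylene between them.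

Geometries from B3LYP-D3(BJ)/def2-SVP; on them electronic energies in the gas phase, barriers from the reactant at its lowest located minimum. Between M06-2X/def2-TZVP and ωB97M-V/def2-TZVP this step's barrier moves by -5.0 kcal/mol: from 18.5 kcal/mol to 13.5 kcal/mol. Eight of ten of the 100 steps of its class computed alike show a move between -5.1 kcal/mol and -3.7 kcal/mol, with a median of -4.1 kcal/mol: this step lies inside that span. Add the class's median to a barrier at M06-2X/def2-TZVP: in eight of ten or more of these steps the sum lay within 1.0 kcal/mol of the barrier at ωB97M-V/def2-TZVP; on a next step of the class allow for as much. For this step too the sum came within the allowance: 14.4 kcal/mol, 0.9 kcal/mol from its barrier at ωB97M-V/def2-TZVP; without the median added the miss is 5.0 kcal/mol; this step is itself among the 100 steps counted.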